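The two reactants can be described from their drawings before any number is needed. The first, `c1ccc([C:7]#[N+:5][CH2-:3])cc1`, is a three-atom chain in which a methylene carbon C3 with a formal negative charge is bonded to a positively charged nitrogen N5, and N5 is drawn with a triple bond to C7. C7 carries the phenyl ring; C3 carries only hydrogens. The second, `FC(F)(F)[C:8]#[CH:6]`, is an alkyne whose carbon C8 bears the trifluoromethyl group and whose other carbon C6 bears a hydrogen. Each partner therefore has one substituted and one unsubstituted end, and the two can meet in two orientations.

On the substituted carbon at substituted carbon path the bonds C7-C8 and C3-C6 form, giving `FC(F)(F)[C:8]1=[CH:6][CH2:3][N:5]=[C:7]1c1ccccc1`, in which the phenyl and trifluoromethyl groups stand on neighbouring ring carbons. On the substituted carbon at unsubstituted carbon path the bonds C7-C6 and C3-C8 form, giving `FC(F)(F)[C:8]1=[CH:6][C:7](c2ccccc2)=[N:5][CH2:3]1`, in which the carbon C6 with its hydrogen lies between the two carbons that carry those groups. Both products are five-membered rings.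

From the structures alone, the forecaster reasoned that C3 would be the nucleophilic end of the three-atom chain, which is probably mistaken, since in a nitrile ylide like this one that end is usually the nitrile carbon, C7. It reasoned that the trifluoromethyl group would pull electron density away, so that C6 should be the better site of the alkyne to receive it. From these premises the forecaster argued that a pairing of C3 with C6 would give the best orbital match. It thought that the rival pairing would send C3 to the weaker acceptor site next to the trifluoromethyl group. The forecaster judged that keeping the phenyl and trifluoromethyl groups apart would count for little. The forecaster expected that the substituted carbon at substituted carbon path would have the lower barrier.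

A convention for the energies comes before any of them: what follows is electronic energy at ωB97M-V/def2-TZVP on geometries from B3LYP-D3(BJ)/def2-SVP in the gas phase wherever nothing else is named, with each barrier counted from the separated molecules. Concerning the two barriers, the blind forecast that the substituted carbon at substituted carbon path would have the lower barrier does not hold: the barrier in electronic energy above the separated molecules at ωB97M-V/def2-TZVP//B3LYP-D3(BJ)/def2-SVP in the gas phase on the substituted carbon at unsubstituted carbon path, 1.5 kcal/mol, and that on the substituted carbon at substituted carbon path, 1.0 kcal/mol, are about the same. Set side by side, the barrier in electronic energy above the separated molecules at ωB97M-V/def2-TZVP//B3LYP-D3(BJ)/def2-SVP in the gas phase of the substituted carbon at substituted carbon path and that of the substituted carbon at unsubstituted carbon path lie 0.5 kcal/mol apart, which counts as about the same. As to a choice between the orientations, the substituted carbon at substituted carbon path and the substituted carbon at unsubstituted carbon path lie too close to name a winner.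

The transition states themselves can then be examined one question at a time, and here the bond orders are of Wiberg's kind, in the IAO basis and the charges are IAO charges, at B3LYP-D3(BJ)/def2-SVP. On their position along the path, the transition state is early in both paths. How do the two new bonds of each path stand to one another? In the calculation, C3-C6 and C7-C8 are about equally far along at the transition state of the substituted carbon at substituted carbon path. Likewise, at the transition state of the substituted carbon at unsubstituted carbon path, C7-C6 and C3-C8 are about equally far along. Across the fork, the two paths are about the same in the mean share of their change in bond order that the two forming bonds have made, the charge on C7, the charge on C3 and the synchronicity, all at the transition state.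

What remains to distinguish the saddle points is the alkyne. Its two carbons carry -0.12 e on C8 at the transition state of the substituted carbon at substituted carbon path and -0.19 e on C6. In the other orientation the optimised structure has -0.16 e on C6 at the transition state of the substituted carbon at unsubstituted carbon path and -0.14 e on C8.

The product side is the next point of comparison: the reaction energy in electronic energy between the separate, relaxed molecules of the two sides at ωB97M-V/def2-TZVP//B3LYP-D3(BJ)/def2-SVP in the gas phase on the substituted carbon at substituted carbon path, -101.5 kcal/mol, is higher than that on the substituted carbon at unsubstituted carbon path, -103.6 kcal/mol.

A last item concerns the level at which the geometries were obtained, where the barrier in electronic energy above the separated molecules at B3LYP-D3(BJ)/def2-SVP in the gas phase on the substituted carbon at unsubstituted carbon path, -1.5 kcal/mol, is higher than that on the substituted carbon at substituted carbon path, -2.6 kcal/mol.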